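Student: when someone quotes "the barrier" of this cycloaddition, which number do they mean?

Let us begin with the drawn structures. The diene `[CH:4]1=[CH:1]C[CH:2]=[CH:8]1` is a ring of five carbons whose methylene group links C1 and C2. In the other partner, `O=C/[CH:6]=[CH:7]/C(F)(F)F`, C6 carries the aldehyde group and C7 carries the trifluoromethyl group. C1-C6 forms and C2-C7 forms, which gives `O=C[C@@H:6]1[C@@H:7](C(F)(F)F)[C@H:2]2[CH:8]=[CH:4][C@@H:1]1C2`. C1-C4 drops to a single bond, C8-C2 drops to a single bond, C6-C7 drops to a single bond, and C4-C8 rises to a double bond. At the saddle point the reacting atoms make a ring of six, in the exo arrangement, with the aldehyde group s-cis to the C6-C7 double bond.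

Before any number, here is what one would expect from the structures. The forecaster reasoned that the aldehyde and the trifluoromethyl group both pull electron density from the C6-C7 double bond, so that the climb should be an easy one. It thought that the exo arrangement would cost something extra on top. For the reaction energy, the forecaster argued that trading two pi bonds for two sigma bonds should release a good deal of energy, and that the substituents would hardly alter that.

Now a convention is needed: energies are given in electronic energy at ωB97M-V/def2-TZVP//B3LYP-D3(BJ)/def2-SVP in the gas phase, unless something else is named, and a barrier is counted from the separated molecules. In that convention the saddle point stands at a barrier of 8.5 kcal/mol in electronic energy above the separated molecules at ωB97M-V/def2-TZVP//B3LYP-D3(BJ)/def2-SVP in the gas phase. The blind forecast of 14.0 kcal/mol for the barrier in electronic energy above the separated molecules at ωB97M-V/def2-TZVP//B3LYP-D3(BJ)/def2-SVP in the gas phase was 5.5 kcal/mol too high. As for the energy of the whole step, the computed value is a reaction energy of -33.8 kcal/mol in electronic energy between the separate, relaxed molecules of the two sides at ωB97M-V/def2-TZVP//B3LYP-D3(BJ)/def2-SVP in the gas phase. On that count, the blind forecast of -30.0 kcal/mol for the reaction energy in electronic energy between the separate, relaxed molecules of the two sides at ωB97M-V/def2-TZVP//B3LYP-D3(BJ)/def2-SVP in the gas phase was 3.8 kcal/mol too high.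

The same saddle point can be quoted in other kinds of energy. With the vibrations at rest counted in, one has a barrier of 10.6 kcal/mol in electronic energy with zero-point energy above the separated molecules at ωB97M-V/def2-TZVP//B3LYP-D3(BJ)/def2-SVP in the gas phase. The enthalpy of activation is the difference in heat content between the saddle point and the starting point, thermal energy included. Here it amounts to a barrier of 9.7 kcal/mol in enthalpy above the separated molecules at ωB97M-V/def2-TZVP//B3LYP-D3(BJ)/def2-SVP in the gas phase. The next kind is the free energy, with a barrier of 24.1 kcal/mol in free energy (harmonic, 1 atm) above the separated molecules at ωB97M-V/def2-TZVP//B3LYP-D3(BJ)/def2-SVP in the gas phase. Treating the low modes differently yields a barrier of 24.3 kcal/mol in free energy (low modes after Grimme, 1 atm) above the separated molecules at ωB97M-V/def2-TZVP//B3LYP-D3(BJ)/def2-SVP in the gas phase. Changing the standard state as well leaves a barrier of 22.4 kcal/mol in free energy (low modes after Grimme, 1 M) above the separated molecules at ωB97M-V/def2-TZVP//B3LYP-D3(BJ)/def2-SVP in the gas phase.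

Finally, the starting point of the count. The two partners can form a complex, and from there the calculation finds a barrier of 13.3 kcal/mol in electronic energy above the complex of the two partners at ωB97M-V/def2-TZVP//B3LYP-D3(BJ)/def2-SVP in the gas phase. In free energy the same zero leads to a barrier of 16.2 kcal/mol in free energy (low modes after Grimme, 1 M) above the complex of the two partners at ωB97M-V/def2-TZVP//B3LYP-D3(BJ)/def2-SVP in the gas phase.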